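The forecaster thought at once of a carbon sliding across an allyl unit. I retell that thought only after I have the atoms straight.

I start from `C=[C:4]1O[CH:2]=[C:7](O)[C@H:9]1C`. It is a five-membered ring. C4 carries an exocyclic methylene group. C4 is bonded to the ring oxygen and to C9. C9 is saturated and bears a methyl group. C2 sits on the other side of the ring oxygen and is drawn with a double bond to C7. C7 bears the hydroxyl group and is joined to C9.

Now the product, `C=[C:4]1O[C@H:2]1/[C:7](O)=[CH:9]/C`. C4, the oxygen and C2 make a three-membered ring. The methylene group is still on C4. C7 hangs off C2 as a side chain, and its double bond now runs to C9.

I write down the changes. C9-C4 breaks. C4-C2 forms. C9-C7 rises to a double bond. C7-C2 drops to a single bond. The reacting atoms are C4, C2, C7 and C9.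

Now the forecast. The forecaster reasoned that the product, a small ring with an exocyclic double bond, would lie high above the reactant. It reasoned that the reverse direction should be the easy one. From that it inferred that the forward barrier should be large. The forecaster concluded that the transition state should lie close to the product. The forecaster pictured C4 partly bonded to both C9 and C2. It expected C4-C2 to be fairly short already, because the step should cost so much energy. It expected C9-C4 to be stretched well past its normal length.

I turn to the calculation, and I take the geometry before any energy. What does the breaking bond look like at the start? The optimised structure has C9-C4 at 1.53 Å at the reactant end of the path. At the saddle point I find C9-C4 at 2.20 Å at the transition state. The forecast of 2.25 Å for C9-C4 came out 0.05 Å too long, which counts as a hit.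

Next the forming bond. The same structure shows C4-C2 at 1.79 Å. On this distance, the forecast of 2.05 Å for C4-C2 came out 0.26 Å too long. Where does this bond end up? The far minimum has C4-C2 at 1.44 Å at the product end of the path.

Lengths are one measure. I also want bond orders. A convention is needed: by bond order is meant the Wiberg bond order in the IAO basis, by charge the IAO charge. The saddle point carries a bond order of 0.54 for C4-C2 at the transition state and a bond order of 0.36 for C9-C4. The two bonds of the allyl unit come next, with a bond order of 1.40 for C9-C7 and a bond order of 1.31 for C7-C2.

How far has each bond come? For the new bond, C4-C2 has made 54% of its change in bond order. For the old one, C9-C4 has made 63% of its change in bond order. Over both, the two forming and breaking bonds have made 59% of their change in bond order on average. I also note a synchronicity of 0.92 at the transition state. As for the course of the path, the path has a single stage. Concerning the place of the saddle point along the path, the blind forecast that the transition state would be late does not hold: the transition state is central.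

Do the charges move? I check C9, the atom that C4 leaves. It has a charge of -0.14 e on C9 at the reactant end of the path and a charge of -0.19 e on C9 at the transition state. I check C4 itself. It has a charge of 0.21 e on C4 at the reactant end of the path and a charge of 0.21 e on C4 at the transition state.

Now the energies. One more convention before any of them: energies are given in electronic energy at B3LYP-D3(BJ)/def2-SVP in the gas phase, unless something else is named, and a barrier is counted from the minimum at the reactant end of the path. What separates the two minima? The step has a reaction energy of 26.9 kcal/mol in electronic energy between the minima at the two ends of the path at B3LYP-D3(BJ)/def2-SVP in the gas phase.

Then the height of the saddle point. I look at the two other functionals on the same structures. One of them yields a barrier of 83.6 kcal/mol in electronic energy above the minimum at the reactant end of the path at M06-2X/def2-TZVP//B3LYP-D3(BJ)/def2-SVP in the gas phase. The other yields a barrier of 84.1 kcal/mol in electronic energy above the minimum at the reactant end of the path at ωB97M-V/def2-TZVP//B3LYP-D3(BJ)/def2-SVP in the gas phase. At the level of the geometry itself the step has a barrier of 83.1 kcal/mol in electronic energy above the minimum at the reactant end of the path at B3LYP-D3(BJ)/def2-SVP in the gas phase. The blind forecast of 45.0 kcal/mol for the barrier in electronic energy above the minimum at the reactant end of the path at B3LYP-D3(BJ)/def2-SVP in the gas phase came out 38.1 kcal/mol too low.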